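`C/[N+:1]([CH2-:8])=[CH:6]/c1ccc(F)cc1.C[C:3]#[CH:9]`

Start with what sits at the reacting atoms. In the ylide, N1 carries a methyl group and a formal positive charge, and it has two other carbon neighbours. C8 is a methylene end with a formal negative charge; C6 is double-bonded to N1 and bears one hydrogen and a para-fluorophenyl ring. The other molecule is propyne: C3 is the internal alkyne carbon and bears a methyl group, while C9 is the terminal carbon and bears one hydrogen. The reaction as drawn: `C/[N+:1]([CH2-:8])=[CH:6]/c1ccc(F)cc1.C[C:3]#[CH:9]>>C[N:1]1[CH2:8][C:3](C)=[CH:9][C@@H:6]1c1ccc(F)cc1`. The step drawn here, read from left to right, is a 1,3-dipolar cycloaddition of an azomethine ylide to an alkyne. Two bonds form, C6-C9 and C8-C3. The aryl-bearing carbon C6 pairs with the terminal carbon C9, and the methylene end C8 pairs with the methyl-bearing carbon C3. C6-N1 drops to a single bond. C9-C3, a triple bond in propyne, is a double bond in the product. What is new in the product is a neutral five-membered nitrogen ring, in which C6 now bears hydrogen, the aryl ring, N1 and C9 and is a stereocentre. Harmonic frequencies, geometries and energies all come from B3LYP-D3(BJ)/def2-SVP; ideal gases, 1 atm each, 298.15 K; both barriers are heights above the separated molecules; throughout this class two molecules meet at the saddle point. Three terms lead from the electronic barrier to the free energy of activation: zero-point energy, thermal enthalpy, and minus the temperature times the entropy, each as a change. In electronic energy the barrier is 2.2 kcal/mol, in free energy 14.8 kcal/mol: this step's correction comes to +12.6 kcal/mol. At the saddle point the two partners travel and tumble as one body; the free motion that is lost shows in the entropy term, +12.0 kcal/mol by itself. Four in five corrections among 209 counted steps of this class fall between +11.9 kcal/mol and +15.4 kcal/mol; the median is +13.2 kcal/mol; the step told here lies inside that range. For a further step of the class: its electronic barrier plus 13.2 kcal/mol, margin 2.2 kcal/mol: enough in at least four of five counted steps. Here: 2.2 kcal/mol plus 13.2 kcal/mol makes 15.4 kcal/mol, against 14.8 kcal/mol computed: 0.6 kcal/mol apart, inside the margin.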